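`N[C:2](O)=[CH2:9].C[NH:1][CH2:3]C`

The bonds of this step change in a ring of six atoms at the saddle point: C2, C9, H1, N1, C3 and H3, taken round the ring. As drawn, the step is `N[C:2](O)=[CH2:9].C[NH:1][CH2:3]C>>C/[N:1]=[CH:3]/C.N[CH:2](O)[CH3:9]`. Two carbon-hydrogen bonds form, a carbon-hydrogen bond breaks, a hydrogen-nitrogen bond breaks, a carbon-nitrogen single bond becomes a double bond and a carbon-carbon double bond becomes a single bond: this pattern the step shares with the other members of its class, steps that start from two molecules, all from a public data set, all recomputed at one level. In the steps of one class the same bonds change and the same ones share an atom; the members have at most 10 non-hydrogen atoms.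

One molecule is an enol whose double bond joins C2 and C9. C2 bears an amino group and a hydroxyl group; C9 is a methylene end with two hydrogens. The other molecule is a secondary amine with an ethyl group and a methyl group on nitrogen. N1 bears that methyl group, H1 and C3. C3 is the methylene carbon of the ethyl group: it bears a methyl group, H3 and one further hydrogen. H1-N1 breaks and C9-H1 forms on the methylene end. H3-C3 breaks and C2-H3 forms. C3-N1 rises to a double bond and C2-C9 drops to a single bond. New in the products are an imine, whose N1 bears no hydrogen and whose C3 bears one, and an amino alcohol, in which C9 is a methyl group and C2 bears the former H3 beside its amino and hydroxyl groups.

In this class two molecules meet at the saddle point; its barriers here are measured from the separated molecules, at B3LYP-D3(BJ)/def2-SVP, gas phase, on that level's own geometries and harmonic frequencies. At absolute zero the vibrations still hold energy, the zero-point energy; its change up to the saddle point corrects the electronic barrier. The electronic barrier of this step, 38.6 kcal/mol, becomes 35.6 kcal/mol with zero-point energy: the correction amounts to -3.0 kcal/mol. 51 of this class's steps give a median correction of -3.2 kcal/mol; their middle four fifths span -3.7 kcal/mol to -2.8 kcal/mol; the step told here lies inside that range. With 3.2 kcal/mol taken off, the electronic barrier met the barrier with zero-point energy within 0.5 kcal/mol in at least four of five counted steps; the same serves for a further step of the class. Here: 35.4 kcal/mol with the median correction, 35.6 kcal/mol by the calculation: 0.2 kcal/mol apart, inside the margin.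

How often such an estimate holds was counted on some computed cases of the class; for further cases it may hold less often.

B3LYP-D3(BJ)/def2-SVP puts this step's electronic barrier too low: on the same geometries ωB97M-V/def2-TZVP gives 50.1 kcal/mol.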